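Start with what you can read straight off the drawing, the groups on and next to the reacting atoms, and keep this reaction in front of you: `[H]/[N:5]=[C:4]1\CC1C.N[CH:2]=O>>CC1C[CH:4]1[NH:5][C:2](N)=O`. This step is classed by the bonds that change in it: a carbon-hydrogen bond forms, a carbon-nitrogen bond forms, a carbon-hydrogen bond breaks and a carbon-nitrogen double bond becomes a single bond; the other members are steps that start from two molecules, taken from a public data set and computed anew, that share this pattern. Membership goes by the changing bonds and by which of them share an atom, not by what else the molecules bear; the largest member has 9 non-hydrogen atoms. What are the two molecules? The first, `[H]/[N:5]=[C:4]1\CC1C`, is an imine built on a three-membered carbon ring. Its imine carbon, C4, is itself a ring atom, and its neighbours in the ring are a methylene carbon and a carbon that bears a methyl group. The nitrogen, N5, carries one hydrogen, and you see C4-N5 drawn as a double bond. The second molecule, `N[CH:2]=O`, is formamide. Its carbon, C2, bears H2, a doubly bonded oxygen and an amino group. Which atoms take part? Look at these four: C4, N5, C2 and H2. C2-H2 breaks, C4-H2 forms, N5-C2 forms, and C4-N5 drops to a single bond. At the saddle point, these four reacting atoms make up a ring. And what is new in the product, `CC1C[CH:4]1[NH:5][C:2](N)=O`? C4 now carries the former H2, and N5 stands between C4 and C2. C2 carries two nitrogens beside its oxygen, and you are looking at a urea. The two barriers are taken from the separated molecules; one level serves throughout, B3LYP-D3(BJ)/def2-SVP, for geometries and harmonic frequencies too; free energies are for ideal gases at 1 atm each, 298.15 K; in this class two molecules meet at the saddle point. Three terms lead from the electronic barrier to the free energy of activation: zero-point energy, thermal enthalpy, and minus the temperature times the entropy, each as a change. The electronic barrier of this step, 61.7 kcal/mol, becomes 72.7 kcal/mol in free energy: the correction amounts to +11.0 kcal/mol. By itself the entropy term is +12.6 kcal/mol: two molecules that moved freely are one unit at the saddle point, and that motion is now vibration. The class is counted over 31 steps: their median correction is +11.3 kcal/mol, and four in five of them fall between +10.3 kcal/mol and +13.1 kcal/mol; the step told here lies inside that range. On a further step of the class add 11.3 kcal/mol to the electronic barrier and keep a margin of 1.8 kcal/mol: that held in at least four of five counted steps. This step's own sum, 73.0 kcal/mol, misses the computed 72.7 kcal/mol by 0.3 kcal/mol: inside the margin.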